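Question: for the loss of formic acid from `[H]/N=C(/C=O)OC=O`, how high is the barrier, and how does the number move when the level of theory is changed while the structures are kept?

Read the structures as drawn. With labels, the reactant is `O=C/[C:4](=[N:6]/[H])[O:2][CH:3]=[O:1]`. C4 is the carbon of an imine: it is doubly bonded to N6, which bears H6, and it carries two further groups, an aldehyde group and the oxygen O2. O2 links C4 to the formyl carbon C3, and C3 in turn bears the carbonyl oxygen O1. The products are `O=C[C:4]#[N:6]` and `[OH:1][CH:3]=[O:2]`. The aldehyde group stays on C4 and takes no part in the bond changes.

Compare the two sides atom by atom. H6 leaves nitrogen, so N6-H6 breaks, and it ends on the carbonyl oxygen, so O1-H6 forms. The link between the two fragments, C4-O2, breaks. In the drawn structures N6-C4 goes from a double to a triple bond, which gives the nitrile. Within the formate unit the two oxygens exchange roles: O2-C3 rises to a double bond, and C3-O1 drops to a single bond. At the saddle point the reacting atoms O1, H6, N6, C4, O2 and C3 form a ring of six atoms, in one step: `O=C/[C:4](=[N:6]/[H])[O:2][CH:3]=[O:1]>>O=C[C:4]#[N:6].[OH:1][CH:3]=[O:2]`.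

What does this rearrangement of six bonds cost? A convention is needed for the energies: the level is B3LYP-D3(BJ)/def2-SVP in the gas phase and the energies are given in electronic energy, unless something else is named; a barrier is counted from the minimum at the reactant end of the path. The saddle point and the minima on both sides were optimised there; every other level is a single point on those structures.

What barrier does each level give? According to the calculation, with the saddle point and the minima on both sides kept as optimised at B3LYP-D3(BJ)/def2-SVP, the barrier in electronic energy above the minimum at the reactant end of the path in the gas phase comes to 26.5 kcal/mol at B3LYP/def2-SVP, 29.2 kcal/mol at M06-2X/def2-TZVP, 28.7 kcal/mol at ωB97M-V/def2-TZVP and 26.5 kcal/mol at B3LYP-D3(BJ)/def2-SVP.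

What is the energy balance between the two ends of the path? At the level of the geometries the calculation gives a reaction energy of 3.7 kcal/mol in electronic energy between the minima at the two ends of the path at B3LYP-D3(BJ)/def2-SVP in the gas phase. With the dispersion term left out it gives a reaction energy of 2.9 kcal/mol in electronic energy between the minima at the two ends of the path at B3LYP/def2-SVP//B3LYP-D3(BJ)/def2-SVP in the gas phase. The next functional gives a reaction energy of 1.6 kcal/mol in electronic energy between the minima at the two ends of the path at M06-2X/def2-TZVP//B3LYP-D3(BJ)/def2-SVP in the gas phase. The remaining one gives a reaction energy of 1.4 kcal/mol in electronic energy between the minima at the two ends of the path at ωB97M-V/def2-TZVP//B3LYP-D3(BJ)/def2-SVP in the gas phase.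

Now the shifts of the barrier against the level of the geometries, in the same order. As for the dispersion term, at B3LYP-D3(BJ)/def2-SVP, in electronic energy, the D3(BJ) dispersion term moves the barrier, counted from the minimum at the reactant end of the path, by 0.0 kcal/mol, which counts as about the same. Going from B3LYP-D3(BJ)/def2-SVP to M06-2X/def2-TZVP//B3LYP-D3(BJ)/def2-SVP, in electronic energy in the gas phase, raises the barrier, counted from the minimum at the reactant end of the path, by 2.7 kcal/mol. Going from B3LYP-D3(BJ)/def2-SVP to ωB97M-V/def2-TZVP//B3LYP-D3(BJ)/def2-SVP, in electronic energy in the gas phase, raises the barrier, counted from the minimum at the reactant end of the path, by 2.2 kcal/mol.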